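Three bonds are drawn as made or broken in `COCC(=O)[N:6]=[S@@:5](c1ccccc1)[CH2:2][CH3:3]>>[CH2:3]=[CH2:2].COCC(=O)[NH:6][S:5]c1ccccc1`: H3-N6 forms, and H3-C3 and C2-S5 break. C3-C2 rises to a double bond, and S5-N6 drops to a single bond. In the reactant, S5 carries the phenyl ring, N6 and the ethyl chain through C2. N6 also holds the carbonyl carbon of the methoxyacetyl group. C3 is the methyl end of that chain, and H3 is one of its hydrogens. On the product side, N6 holds the former H3, S5 and the same carbonyl carbon, and S5 keeps its phenyl ring. The step drawn here, read from left to right, is a syn elimination of a sulfilimine over five centres, the nitrogen taking the beta hydrogen, giving an alkene and a sulfenamide.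

One saddle point lies between these two ends, and its height can be quoted as several numbers, all correct. How high is it? From which point is that height counted? What do other levels make of the same structures?

A height needs a convention, and here the level is ωB97M-V/def2-TZVP//B3LYP-D3(BJ)/def2-SVP in the gas phase, the energies are given in electronic energy and a barrier is counted from the reactant at its lowest located minimum, unless something else is named. For this saddle point, the calculation gives a barrier of 34.2 kcal/mol in electronic energy above the reactant at its lowest located minimum at ωB97M-V/def2-TZVP//B3LYP-D3(BJ)/def2-SVP in the gas phase.

From where else can the count begin? The path has a reactant end, and that end is a minimum of its own. Measured from there, the saddle point carries a barrier of 29.4 kcal/mol in electronic energy above the minimum at the reactant end of the path at ωB97M-V/def2-TZVP//B3LYP-D3(BJ)/def2-SVP in the gas phase.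

Does the number stay put when the level of theory changes and the geometries remain? Level after level on the same structures (the saddle point and the minima on both sides, from B3LYP-D3(BJ)/def2-SVP), the barrier in electronic energy above the reactant at its lowest located minimum in the gas phase reads 23.8 kcal/mol at B3LYP-D3(BJ)/def2-SVP, 30.5 kcal/mol at M06-2X/6-311+G(d,p), 32.0 kcal/mol at M06-2X/6-31G(d) and 34.2 kcal/mol at ωB97M-V/def2-TZVP.

How far does a change of level move the count, set against the level that made the geometries? Going from B3LYP-D3(BJ)/def2-SVP to M06-2X/6-311+G(d,p)//B3LYP-D3(BJ)/def2-SVP, in electronic energy in the gas phase, raises the barrier, counted from the reactant at its lowest located minimum, by 6.7 kcal/mol. Likewise, going from B3LYP-D3(BJ)/def2-SVP to M06-2X/6-31G(d)//B3LYP-D3(BJ)/def2-SVP, in electronic energy in the gas phase, raises the barrier, counted from the reactant at its lowest located minimum, by 8.2 kcal/mol.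

Where does the step lead, once the alkene and the sulfenamide have formed? The step ends with a reaction energy of -6.7 kcal/mol in electronic energy between the minima at the two ends of the path at ωB97M-V/def2-TZVP//B3LYP-D3(BJ)/def2-SVP in the gas phase. The path also shows a reaction energy of -12.5 kcal/mol in electronic energy between the minima at the two ends of the path at B3LYP-D3(BJ)/def2-SVP in the gas phase.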